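Bonds to make and break, read off `COC[C:9]#[N+:7][N-:3][C:1](c1ccccc1)=[O:4]>>COC[c:9]1[n:7][n:3][c:1](-c2ccccc2)[o:4]1`: C9-O4 forms, and no bond breaks outright. The step drawn here, read from left to right, is a ring closure of an N-acyl nitrile imine to a 1,3,4-oxadiazole.

I start with the atoms. C9 carries the methoxymethyl group and a triple bond to N7. N7 bears the formal plus charge. N3 bears the formal minus charge. C1 carries the phenyl ring, a single bond to N3 and a double bond to O4. So C9 and O4 are the two ends of an open chain of five atoms, and a bond between them closes that chain.

Now the other side. The drawn product holds a five-membered ring. In that ring N3 and N7 are bonded to each other, and O4 stands between C1 and C9. The methoxymethyl group stays on C9. The phenyl ring stays on C1. No hydrogen moves, and the product keeps every atom of the reactant. N3-C1, C9-N7 and C1-O4 are all ring bonds in the product. That fixes my map of the atoms.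

I commit to C9-O4 as the bond to follow along the path. The level is B3LYP-D3(BJ)/def2-SVP in the gas phase and the energies are given in electronic energy, unless something else is named; a barrier is counted from the minimum at the reactant end of the path. The bond orders are of Wiberg's kind, in the IAO basis.

I look at the pair C9 and O4 now. 2% into the stretch of the path in which the bonds change, the electronic energy at B3LYP-D3(BJ)/def2-SVP in the gas phase stands at 6.0 kcal/mol above the minimum at the reactant end of the path; C9-O4 is 2.55 Å long (bond order 0.11).

Where does the transition state lie? The transition state comes at 26% of the stretch of the path in which the bonds change.

How high does the path climb? The calculation gives a 7.0 kcal/mol barrier in electronic energy above the minimum at the reactant end of the path at B3LYP-D3(BJ)/def2-SVP in the gas phase. Beside it stands a 4.4 kcal/mol barrier in electronic energy above the minimum at the reactant end of the path at ωB97M-V/def2-TZVP//B3LYP-D3(BJ)/def2-SVP in the gas phase.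

How far has the bond change come at that saddle point? Judged by how far the bond change has come at the transition state, 16% (under 40% early, over 60% late), the transition state is early; the per cent of the stretch says where it lies on the way, which is another measure.

Where does C9-O4 reach half of its change? C9-O4 reaches half of its change at 61% of the stretch of the path in which the bonds change.

I return to the pair C9 and O4. 77% into the stretch of the path in which the bonds change, the electronic energy at B3LYP-D3(BJ)/def2-SVP in the gas phase stands at 7.2 kcal/mol below the minimum at the reactant end of the path; C9-O4 is 1.71 Å long (bond order 0.76).

The point at 77% of that stretch is not the path's end: its energy stands 22.7 kcal/mol above the minimum at the product end of the path. Across the whole step I have a reaction energy in electronic energy between the minima at the two ends of the path at B3LYP-D3(BJ)/def2-SVP in the gas phase that comes to -29.9 kcal/mol. B3LYP-D3(BJ)/def2-SVP puts this step's reaction energy too high: on the same geometries ωB97M-V/def2-TZVP gives -39.3 kcal/mol.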